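When this nitrone adds to propyne, which way round do the two molecules join, and what does the calculation give for each way?

Let us start with what the drawings show, before any energy comes in. In the nitrone `C=CC[N+:3](=[CH2:4])[O-:6]`, N3 stands in the middle of the reacting unit and carries the allyl group. One end of that unit is C4, a methylene end with two hydrogens, and the other end is O6, which carries the formal negative charge. In the alkyne `C[C:9]#[CH:8]`, C8 is the terminal carbon with its hydrogen, and C9 carries the methyl group.

Now count the atoms of the new ring: N3, C4, the two alkyne carbons and O6 make five. Each way of joining closes such a ring with one carbon-carbon bond and one carbon-oxygen bond. What differs is which alkyne carbon takes which end, and that gives us a fork. On the substituted carbon at oxygen path, C4-C8 forms and O6-C9 forms: `C=CC[N+:3](=[CH2:4])[O-:6].C[C:9]#[CH:8]>>C=CC[N:3]1[CH2:4][CH:8]=[C:9](C)[O:6]1`. On the substituted carbon at carbon path, C4-C9 forms and O6-C8 forms: `C=CC[N+:3](=[CH2:4])[O-:6].C[C:9]#[CH:8]>>C=CC[N:3]1[CH2:4][C:9](C)=[CH:8][O:6]1`. On both paths C4-N3 drops to a single bond, and the bond between C8 and C9, drawn triple in the alkyne, is drawn double in the ring.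

Here is what a forecaster expected from the structures. The forecaster reasoned that the main interaction would run from the occupied pi orbital of the alkyne into the empty orbital of the dipole, whose larger lobe would sit on C4. The forecaster reasoned that the methyl group would push density from C9 toward C8 and give C8 the larger lobe. The forecaster reasoned that the best overlap would pair C4 with C8 and leave O6 to close onto C9. The forecaster argued that partial positive charge would build on the alkyne carbon bonding to oxygen, and that the methyl group would stabilise it better on C9 than a hydrogen would on C8. The forecaster expected that the substituted carbon at oxygen path would have the lower barrier, and it guessed a size for the gap.

Energies are given in electronic energy at ωB97M-V/def2-TZVP//B3LYP-D3(BJ)/def2-SVP in the gas phase, unless something else is named, and a barrier is counted from the separated molecules. The blind forecast that the substituted carbon at oxygen path would have the lower barrier holds: the barrier in electronic energy above the separated molecules at ωB97M-V/def2-TZVP//B3LYP-D3(BJ)/def2-SVP in the gas phase on the substituted carbon at carbon path, 15.1 kcal/mol, is higher than that on the substituted carbon at oxygen path, 12.3 kcal/mol. As for the size of the gap, the blind forecast of 1.5 kcal/mol for the gap by which the substituted carbon at oxygen path would lie below the other, both barriers taken in electronic energy above the separated molecules at ωB97M-V/def2-TZVP//B3LYP-D3(BJ)/def2-SVP in the gas phase, came out 1.3 kcal/mol too small, which counts as a hit.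

Now let us follow each path to its transition state, where the reacting atoms form a ring of five atoms. How far has each new bond come there? The bond orders are of Wiberg's kind, in the IAO basis, at B3LYP-D3(BJ)/def2-SVP.

Take the substituted carbon at oxygen path. C4-C8 stands at 34% of its change in bond order at the transition state of the substituted carbon at oxygen path, and O6-C9 stands at 26% of its change in bond order. The two forming bonds have made 30% of their change in bond order on average. This structure has a synchronicity of 0.86 at the transition state of the substituted carbon at oxygen path.

Then ask the same questions of the substituted carbon at carbon path. C4-C9 stands at 34% of its change in bond order at the transition state of the substituted carbon at carbon path, and O6-C8 stands at 29% of its change in bond order. The two forming bonds have made 31% of their change in bond order on average. This structure has a synchronicity of 0.92 at the transition state of the substituted carbon at carbon path.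

Where do these structures stand along the way from reactants to products? The transition state is early in both paths.

Now put the two barriers side by side: the barrier in electronic energy above the separated molecules at ωB97M-V/def2-TZVP//B3LYP-D3(BJ)/def2-SVP in the gas phase of the substituted carbon at carbon path lies 2.8 kcal/mol above that of the substituted carbon at oxygen path. That brings us to the answer to your question: the substituted carbon at oxygen path is favoured over the substituted carbon at carbon path, of the paths computed.

What tells the two transition states apart? Begin with the forming bonds. The mean share of their change in bond order that the two forming bonds have made at the transition state of the substituted carbon at oxygen path, 30%, and that at the transition state of the substituted carbon at carbon path, 31%, are about the same. The synchronicities can be compared in the same way: the synchronicity at the transition state of the substituted carbon at carbon path, 0.92, is larger than that at the transition state of the substituted carbon at oxygen path, 0.86.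

Next, look past the transition states to the two rings, `C=CCN1CC=C(C)O1` and `C=CCN1CC(C)=CO1`. The reaction energy in electronic energy between the separate, relaxed molecules of the two sides at ωB97M-V/def2-TZVP//B3LYP-D3(BJ)/def2-SVP in the gas phase on the substituted carbon at carbon path, -48.8 kcal/mol, is higher than that on the substituted carbon at oxygen path, -52.6 kcal/mol.

One more pair of barriers remains to read: the barrier in electronic energy above the separated molecules at B3LYP-D3(BJ)/def2-SVP in the gas phase on the substituted carbon at oxygen path, 7.7 kcal/mol, is lower than that on the substituted carbon at carbon path, 10.3 kcal/mol.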